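`Fc1ccc([C@@H:7]2[CH2:3][CH:5]=[N:1]2)cc1>>Fc1ccc(/[CH:7]=[N:1]/[CH:5]=[CH2:3])cc1`

`c1ccc(O[C@@H:7]2[N:1]=[CH:5][CH2:3]2)cc1>>c1ccc(O/[CH:7]=[N:1]/[CH:5]=[CH2:3])cc1`

The two reactions shown share their class: either one, taken from left to right as drawn, is a four-electron ring opening of a 1-azetine.

Both reactions have the same four reacting atoms, N1, C3, C5 and C7, and the same bond changes among them. On the left-hand side of the 4-fluorophenyl member and of the phenoxy member, these four atoms form a four-membered ring in the order N1, C5, C3, C7. C5-N1 is the double bond of this ring, C3 is a methylene carbon, and C7 is a stereocentre that carries one hydrogen and the changed group. On each right-hand side the ring is gone: the four atoms form an open chain in the order C7, N1, C5, C3, with C3 as a terminal methylene carbon. C3-C7 breaks. C3-C5 rises to a double bond, N1-C7 rises to a double bond, and C5-N1 drops to a single bond. The changed group stands on C7 on both sides, so it sits directly on an atom whose bonds change. In the 4-fluorophenyl member, a carbon of the benzene ring is bonded to C7, and the fluorine stands para to that carbon, further off. In the phenoxy member, an oxygen is bonded to C7, and the benzene ring stands on that oxygen, further off.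

The structures of reactants and products were optimised once, in the gas phase, and both media use them; right-hand side less left-hand side, taken between the reactant and the product, each at its lowest located minimum: that is either member's reaction energy; neither the kind of energy nor the level changes: each number is an electronic reaction energy at B3LYP-D3(BJ)/def2-SVP; lower means more negative or less positive, and a lower member is named only where the two differ by more than 1.0 kcal/mol. The 4-fluorophenyl member has a reaction energy of -16.2 kcal/mol in the gas phase, the phenoxy member one of -15.7 kcal/mol: too close to call, the difference being 0.5 kcal/mol. Taken in a conductor-like polarizable continuum model of acetonitrile, the reaction energy is -15.3 kcal/mol in the 4-fluorophenyl member's case and -13.9 kcal/mol in the phenoxy member's; the 4-fluorophenyl member's reaction energy is the lower of the two, by 1.4 kcal/mol. On paper, the phenoxy member's reaction forwards and the 4-fluorophenyl member's backwards add up to an exchange, whose energy is the phenoxy member's reaction energy less the 4-fluorophenyl member's. Putting the conductor-like model of acetonitrile in place of the gas phase shifts the 4-fluorophenyl member's reaction energy by +0.9 kcal/mol and the phenoxy member's by +1.8 kcal/mol; the difference was +0.5 kcal/mol and becomes +1.4 kcal/mol: a change of 0.9 kcal/mol. For 313 counted pairs from 264 reactions of the class, a pair's difference changes by a median of 0.4 kcal/mol, against 0.9 kcal/mol for a reaction energy alone, both as sizes; in eight pairs out of ten the change is 0.8 kcal/mol or less; of 232 pairs with a lower member in the gas phase, that member is still the lower in the conductor-like model of acetonitrile in 218, the other one in none, and the call is too close in 14; the pairs counted for the class include this pair. Looking ahead to the next pair of this class, take the difference in the conductor-like model of acetonitrile to be its value in the gas phase: within 0.8 kcal/mol of that value eight times out of ten; the ranking is kept in 218 of 232 ranked pairs; a difference changes by 0.4 kcal/mol in the median, a reaction energy on its own shifts by 0.9 kcal/mol: at least twice as much; whether the continuum model is right in itself, these counts do not say. This pair's own difference changes by 0.9 kcal/mol between the two settings, outside the rule's 0.8 kcal/mol; no ranking can be given in the gas phase; in the conductor-like model of acetonitrile the 4-fluorophenyl member is the lower.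

How often such an estimate holds was counted on some computed cases of the class; for further cases it may hold less often.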